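`C=CC[N+:6](=[CH2:7])[O-:8].O=C(C(F)(F)F)[CH:9]=[CH2:2]`

On seeing the two structures, the forecaster thought of a cycloaddition in which a three-atom unit adds across a carbon-carbon double bond in a single transition state. The forecaster reasoned that the trifluoromethyl ketone would make the terminal alkene carbon C2 the electrophilic site. It reasoned that the internal carbon C9 should carry less positive character. The three-atom unit, with only an allyl group on nitrogen and no substituent on carbon, was thought to be small and rich in electrons. The forecaster inferred that donation from this unit into the empty orbital of the alkene should be the leading interaction. The contact between C7 and C2 was therefore expected to be the closer one at the transition state, and the contact between O8 and C9 was expected to stay longer. The forecaster argued that a strongly activated alkene and a small reaction partner should give a low barrier. The forecaster concluded that a low barrier and a strong release of energy should place the transition state early, with both new bonds expected to be long still.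

The drawn structures fix the framework. In the naming used from here on, partner A is `C=CC[N+:6](=[CH2:7])[O-:8]`, which bears N6, C7 and O8, and partner B is `[CH2:2]=[CH:9]C(=O)C(F)(F)F`, which bears C2 and C9. The whole change reads `C=CC[N+:6](=[CH2:7])[O-:8].O=C(C(F)(F)F)[CH:9]=[CH2:2]>>C=CC[N:6]1[CH2:7][CH2:2][C@H:9](C(=O)C(F)(F)F)[O:8]1`. C7-C2 forms and O8-C9 forms, so a ring closes. The product `C=CC[N:6]1[CH2:7][CH2:2][C@H:9](C(=O)C(F)(F)F)[O:8]1` holds a ring of five atoms as drawn, made of nitrogen, oxygen and three carbons, with the trifluoroacetyl group on the carbon next to the ring oxygen. C7-N6 drops to a single bond, and C2-C9 drops to a single bond. At the saddle point the reacting atoms form a ring of five atoms, in the exo shape, with the ketone carbonyl group s-cis to the reacting C2-C9 double bond.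

Geometry comes next. The optimised saddle point has C7-C2 measuring 2.02 Å at the transition state, against C7-C2 measuring 1.54 Å at the product end of the path. On this carbon-carbon distance, the blind forecast of 2.10 Å for C7-C2 at the transition state is 0.08 Å longer than the calculated value and counts as a hit. The other new contact appears as O8-C9 measuring 2.38 Å, and the ring at the end of the path has O8-C9 measuring 1.43 Å at the product end of the path. The blind forecast of 2.42 Å for O8-C9 at the transition state is 0.04 Å longer than the calculated value and counts as a hit.

How much bonding do these distances carry? For what follows, charges are IAO charges and bond orders are Wiberg bond orders in the IAO basis, at B3LYP-D3(BJ)/def2-SVP. The analysis shows that the bond order of C7-C2 at the transition state, 0.48, is larger than that of O8-C9, 0.22. Set against the product, C7-C2 has covered 48% of the way to its product bond order at the transition state, while O8-C9 has covered 23% of the way to its product bond order. The bonds that give up order are found as C7-N6 with a bond order of 1.31, C2-C9 with a bond order of 1.45 and N6-O8 with a bond order of 1.30. Over the pair of new bonds, on average the two forming bonds stand at 36% of their change in bond order. Regarding the place of the saddle point on the path, the blind forecast that the transition state would be early holds: the transition state is early.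

The orbitals and the flow of charge are the next question. The frontier orbitals yield a gap of 3.4 eV from the HOMO of partner A to the LUMO of partner B at B3LYP-D3(BJ)/def2-SVP, and the gap from the HOMO of partner B to the LUMO of partner A at B3LYP-D3(BJ)/def2-SVP, 7.3 eV, is larger than the gap from the HOMO of partner A to the LUMO of partner B at B3LYP-D3(BJ)/def2-SVP, 3.4 eV. In the count of electrons, partner A has given up 0.14 e of charge at the transition state. On the oxygen end, the charge goes from -0.50 e on O8 at the reactant end of the path to -0.41 e on O8 at the transition state.

Energies remain. As a convention, what follows is electronic energy at ωB97M-V/def2-TZVP on geometries from B3LYP-D3(BJ)/def2-SVP in the gas phase wherever nothing else is named, with each barrier counted from the separated molecules. Reaching the saddle-point geometry costs 11.7 kcal/mol of electronic energy to distort partner A into its transition-state shape at B3LYP-D3(BJ)/def2-SVP in the gas phase. The other molecule needs 9.0 kcal/mol of electronic energy to distort partner B into its transition-state shape at B3LYP-D3(BJ)/def2-SVP in the gas phase. Against these costs stands an electronic interaction energy of -23.3 kcal/mol between the two distorted partners at the transition state at B3LYP-D3(BJ)/def2-SVP in the gas phase. A continuum solvent was tried as well: going from the gas phase to the SMD (solvation model based on density) continuum model of acetonitrile at B3LYP-D3(BJ)/def2-SVP, in electronic energy, moves the barrier, counted from the separated molecules, by 0.4 kcal/mol, which counts as about the same. The ring closure as a whole comes with a reaction energy of -33.2 kcal/mol in electronic energy between the separate, relaxed molecules of the two sides at ωB97M-V/def2-TZVP//B3LYP-D3(BJ)/def2-SVP in the gas phase. The method that supplied the geometries returns a barrier in electronic energy above the separated molecules at B3LYP-D3(BJ)/def2-SVP in the gas phase that comes to -2.5 kcal/mol. The reference method yields a barrier in electronic energy above the separated molecules at ωB97M-V/def2-TZVP//B3LYP-D3(BJ)/def2-SVP in the gas phase that comes to 4.3 kcal/mol. For this height, the blind forecast of 9.5 kcal/mol for the barrier in electronic energy above the separated molecules at ωB97M-V/def2-TZVP//B3LYP-D3(BJ)/def2-SVP in the gas phase lies 5.2 kcal/mol over the calculated value.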